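Which bonds change when this four-membered ring comes apart, and what does each atom bear at the end?

As drawn, the step is `C[C@:7]1(c2ccncc2)[CH2:9][O:2][C:6]1=O>>C[C:7](c1ccncc1)=[C:6]=O.[CH2:9]=[O:2]`, and its reactant carries a methyl group and a pyridine ring on C7, right next to the carbonyl carbon C6. As drawn, from left to right, this step is a [2+2] cycloreversion of a beta-lactone to a ketene and a carbonyl compound.

Look at the reactant `C[C@:7]1(c2ccncc2)[CH2:9][O:2][C:6]1=O` atom by atom. Its ring has four atoms, joined in the order C7, C9, O2, C6 and back to C7. C6 is the carbonyl carbon of the cyclic ester group: it is bonded to the ring oxygen O2 and to C7, and its carbonyl oxygen stands outside the ring. O2 has two bonds, one to C6 and one to C9, and carries nothing else. C9 is a methylene carbon with two hydrogens, bonded to C7 and to O2. C7 has no hydrogen: its four bonds go to the methyl group, to the pyridine ring, to C9 and to C6. The pyridine ring is attached through the carbon opposite its nitrogen. These four groups on C7 are all different, which makes C7 a stereocentre as drawn.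

Now the changes. Two ring bonds break, C7-C9 and O2-C6, and these two share no atom. C7-C6 rises to a double bond. C9-O2 rises to a double bond. None of these four bonds touches the methyl group, the pyridine ring or the carbonyl oxygen.

The ring is gone, and two molecules stand in its place. One is the ketene `C[C:7](=[C:6]=O)c1ccncc1`: C7 now bears a double bond to C6 and is no longer a stereocentre, and C6 has double bonds on both sides. The other is formaldehyde `[CH2:9]=[O:2]`, in which C9 bears its two hydrogens and a double bond to O2.

In this class one molecule passes through the saddle point; level, geometries and harmonic frequencies: B3LYP-D3(BJ)/def2-SVP; an ideal gas, 298.15 K, 1 atm; barriers count from the reactant at its lowest located minimum. The Gibbs free energy of activation is the electronic barrier plus the changes in zero-point energy and thermal enthalpy, plus the entropy term, which is minus the temperature times the change in entropy. 57.0 kcal/mol in electronic energy, 52.2 kcal/mol in free energy: a correction of -4.8 kcal/mol. One molecule keeps its translation and nearly all its rotation: the entropy term alone comes to -1.7 kcal/mol. Over 166 counted reactions of the class: a median of -3.4 kcal/mol, -4.2 kcal/mol to -2.7 kcal/mol for four in five; here it lies under that range. What to try on a further reaction of the class: take off 3.4 kcal/mol, allow a margin of 0.8 kcal/mol; at least four cases in five stayed inside that. Here: 53.6 kcal/mol with the median correction, 52.2 kcal/mol by the calculation: 1.4 kcal/mol apart, outside the margin.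

How often such an estimate holds was counted on some computed cases of the class; for further cases it may hold less often.

With the geometries unchanged, a better level, ωB97M-V/def2-TZVP, gives this step an electronic barrier of 64.2 kcal/mol.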